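Problem. The reaction is `C[CH2:8][O:5][CH2:4]/[N:1]=[N:7]\[H]>>C[CH2:8][CH2:4][OH:5].[N:7]#[N:1]`. How high is the barrier, and what kind of transition state does the step have? The convention comes next. Energies are given in electronic energy at B3LYP-D3/TZVP in the gas phase, unless something else is named, and a barrier is counted from the reactant as the data set optimised it on its own. The saddle point and the energies, at B3LYP-D3/TZVP, come from the RGD1 data set, which assigned the saddle point to this reaction with a trained classifier and reports no path followed from it at a DFT level; ours, on the data set's geometries, are the bond orders and charges, at B3LYP-D3(BJ)/def2-SVP.

I read the reactant. C4 is a methylene carbon between O5 and N1. N1 is doubly bonded to N7, and N7 carries H7. O5 also holds C8, the methylene carbon of an ethyl group.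

I read the products. One is a propanol, with C8 bonded to C4, C4 bonded to O5 and O5 bonded to the former H7. The other is dinitrogen, made of N1 and N7.

I list the changes. C4-C8 forms. O5-H7 forms. C4-N1 breaks. N7-H7 breaks. C8-O5 breaks. That makes two new bonds and three lost bonds. The atoms C4, N1, N7, H7, O5 and C8 close a ring of six at the saddle point. The ethyl carbon changes its partner, oxygen in the reactant and C4 in the product.

Now the questions. How far apart do the reacting atoms stand at the saddle point? The calculation gives 2.20 Å for C4-C8 and 1.26 Å for O5-H7 and 1.81 Å for C4-N1 and 1.26 Å for N7-H7 and 1.97 Å for C8-O5 at the transition state.

How far has each bond changed there? I fix the meaning of the terms: the bond orders are of Wiberg's kind, in the IAO basis and the charges are IAO charges, at B3LYP-D3(BJ)/def2-SVP on the data set's geometries. I take the hydrogen pair: O5-H7 stands at 43% of its change in bond order at the transition state, and N7-H7 stands at 43% of its change in bond order. At the transition state, O5-H7 and N7-H7 are about equally far along. I turn to the bond between ethyl carbon and oxygen: C8-O5 stands at 66% of its change in bond order at the transition state. Its new counterpart is next: C4-C8 stands at 29% of its change in bond order. C8-O5 is further along than C4-C8 at the transition state. For the bond to nitrogen, C4-N1 stands at 38% of its change in bond order at the transition state, and at the transition state, C4-N1 is less advanced than C8-O5.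

What of the nitrogen pair itself? The calculation gives a bond order of 2.28 for N1-N7 at the transition state.

How evenly do the five changes stand? The calculation gives a synchronicity of 0.87 at the transition state.

Where does the saddle point lie between the two sides? On average the several forming and breaking bonds stand at 44% of their change in bond order at the transition state. This is a central transition state.

How high is the climb? The calculation gives a barrier in electronic energy at B3LYP-D3/TZVP in the gas phase (above the reactant as the data set optimised it on its own) that comes to 65.4 kcal/mol.

What does the step give back? The calculation gives a reaction energy in electronic energy at B3LYP-D3/TZVP in the gas phase (between the molecules of the two sides, each as the data set optimised it on its own) that comes to -59.6 kcal/mol.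

And the way back? The calculation gives a 125.0 kcal/mol reverse barrier in electronic energy at B3LYP-D3/TZVP in the gas phase (above the separate products, each as the data set optimised it on its own).

Answer: a barrier of 65.4 kcal/mol in electronic energy at B3LYP-D3/TZVP in the gas phase (above the reactant as the data set optimised it on its own); a central transition state.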